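How high is the barrier when the fluorobenzyl azide adds to this substrate, and how long are the new bonds at the saddle point?

Let us begin with the structures as drawn, with the reacting atoms labelled: `C(OC(C[C@H]1c2cc(-c3cc(N)cnc3)ccc2OC(=C1C(OCC#C)=O)N)=O)[C:9]#[CH:7].[N+:5](=[N:6]Cc1ccc(cc1)F)=[N-:3]>>c1(C[n:6]2[n:5][n:3][c:9](COC(C[C@H]3c4cc(-c5cncc(N)c5)ccc4OC(=C3C(=O)OCC#C)N)=O)[cH:7]2)ccc(F)cc1`. This is a cycloaddition of an azide to a terminal alkyne that gives the 1,4-triazole.

The substrate carries two propargyl ester groups, one directly on the ring double bond and the other on a short side chain at the neighbouring ring carbon. Only the side-chain alkyne bears labels. C9 is its internal carbon, tied to the methylene group next to the ester oxygen, and C7 is its terminal carbon, which bears the hydrogen. The other alkyne is drawn unchanged in the product. The azide brings three nitrogens in a row: N6 bears the benzylic methylene group, N5 stands in the middle and N3 is the end nitrogen. In the product C7-N6 and C9-N3 are new bonds. The product therefore holds a new five-membered ring. In that ring the side-chain methylene group stays on C9, the hydrogen on C7 and the fluorobenzyl group on N6.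

What would somebody expect who has only these drawings? The forecaster saw the drawings, the bonds that change, the method and the questions, and no number. The forecaster reasoned that the alkyne was unactivated, because the methylene group left the ester oxygen only a mild inductive pull. It thought the azide equally ordinary, since the fluorine was remote from the reacting atoms. The forecaster expected the cost to lie mainly in bending the azide and the alkyne. It reasoned that the large substrate could gain stabilisation from its amino groups and rings in the reactants, and that some of this might be lost at the saddle point. It concluded that the barrier should be typical for a simple azide and alkyne pair, nudged up a little by that loss.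

The forecaster reasoned that the end nitrogen N3 was more accessible than the substituted N6, so it expected C9-N3 to be the shorter contact at the transition state. Substitution at C9 was thought to lengthen C9-N3 slightly, without reversing that difference.

Now to the calculation. For the energies, the measure is gas-phase electronic energy, from the partners' complex. The source of coordinates and energies is OrbMol v2 (a neural network potential). The potential imitates ωB97M-V/def2-TZVPD. A small network taught on like steps at the potential's target DFT level corrected geometries and energies alike.

The azide and the alkyne face an activation barrier of 22.0 kcal/mol. The blind forecast of 22.0 kcal/mol for the barrier turned out right to the printed digit. Across the whole step the calculation gives a -77.1 kcal/mol reaction energy between the two end minima. The start is one located arrangement of the partners, in one conformer, which need not be the lowest.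

Next come the bonds. GFN2-xTB supplied the Wiberg bond orders and the charges. Among the new bonds the computation yields C7-N6 with a bond order of 0.24 at the saddle point and C9-N3 with a bond order of 0.26. Within the alkyne and the azide one finds C7-C9 with a bond order of 2.60, N6-N5 with a bond order of 1.49 and N5-N3 with a bond order of 2.05.

For comparison, the new ring has a C7-N6 length of 1.35 Å at the path's product end and C9-N3 at 1.36 Å at the product end. Back at the transition state, the optimised structure shows C7-N6 of length 2.17 Å in the transition structure. The forecast of 2.19 Å for C7-N6 came out 0.02 Å too long. Its partner across the ring comes to C9-N3 at 2.14 Å at the saddle. The guess of 2.07 Å for C9-N3 proved 0.07 Å too short.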